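Start with the groups on the reacting atoms in this reaction: `CC(=O)Oc1ccccc1-[c:2]1[n:3][n:7][n:9](C)[n:6]1>>CC(=O)Oc1ccccc1[C:2]#[N+:6][N-:9]C.[N:3]#[N:7]`. The step drawn here, read from left to right, is a loss of dinitrogen from a 2,5-disubstituted tetrazole to a nitrile imine.

What do you see on the ring? C2 carries an aryl group, a benzene ring, and on the ring carbon next to the one joined to C2 stands an acetate ester, attached through its oxygen. N9 carries a methyl group. N3, N7 and N6 carry no substituent at all. The two substituents of the tetrazole therefore stand on C2 and N9, with N6 between them. The ring as drawn has five atoms: one carbon and four nitrogens. How are they linked? Going round from C2 you meet N3, N7, N9 and N6, and then C2 again.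

Which bonds break? Two: C2-N3 and N9-N7. That opens the ring at two places and divides it into two fragments. One fragment is N3 with N7, which leaves as `N#N`, dinitrogen, with a triple bond between those two atoms. The other fragment is the open chain that keeps the aryl group, `C[N-:9][N+:6]#[C:2]c1ccccc1OC(C)=O`. What is new in it? C2 is now drawn with a triple bond to N6, N6 bears a formal positive charge, and N9, still joined to N6 and holding its methyl group, bears a formal negative charge. The acetate ester and the benzene ring are drawn alike on both sides of the arrow.

Geometries from B3LYP-D3(BJ)/def2-SVP; on them electronic energies in the gas phase, barriers from the reactant at its lowest located minimum. This step's barrier is 44.2 kcal/mol at B3LYP/def2-SVP and 43.7 kcal/mol at B3LYP-D3(BJ)/def2-SVP: it moves by -0.5 kcal/mol. The 125 steps of its class computed alike show 0.0 kcal/mol in the median for that change, eight of ten between -0.5 kcal/mol and +0.2 kcal/mol: this step lies at the lower edge of that span. Between B3LYP/def2-SVP and B3LYP-D3(BJ)/def2-SVP the class's median move is small, 0.0 kcal/mol: on a next step of this class computed alike it is the allowance that counts: 0.5 kcal/mol around the barrier at B3LYP/def2-SVP with the median added, as in eight of ten or more of these steps. Held against this step: the sum, 44.2 kcal/mol, lies 0.5 kcal/mol from the barrier at B3LYP-D3(BJ)/def2-SVP, 43.7 kcal/mol: inside the allowance.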